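`C[C@]1([N+](=O)[O-])C[C@H:5]2[CH:2]=[N:4][C@@H:1]1[N:9]=[N:6]2>>C[C@]1([N+](=O)[O-])C[CH:5]=[CH:2][N:4]=[CH:1]1.[N:6]#[N:9]`

`CC(=O)[C@@]1(C)C[C@H:5]2[CH:2]=[N:4][C@@H:1]1[N:9]=[N:6]2>>CC(=O)[C@@]1(C)C[CH:5]=[CH:2][N:4]=[CH:1]1.[N:6]#[N:9]`

The two reactions shown share their class: either one, taken from left to right as drawn, is a retro-Diels-Alder loss of dinitrogen from the bridged adduct of an azine and an alkene or allene.

The single change between the two structures is one group: the nitro member carries a nitro group where the acetyl member carries an acetyl group, on a ring carbon that also bears a methyl group. On the left-hand side of each reaction stands one bicyclic molecule, in which the bridgeheads C1 and C5 are linked by three bridges of two atoms each: N9 and N6, N4 and C2, and the substituted carbon with a methylene group. On the right-hand side stand two molecules: a six-membered ring holding one nitrogen, N4, and dinitrogen, made up of N6 and N9. In both members C5-N6 and N9-C1 break. C5-C2 rises to a double bond, C1-N4 rises to a double bond, N6-N9 rises to a triple bond, and N4-C2 drops to a single bond. The changed group stands on none of the atoms whose bonds change. The carbon bearing it is bonded to C1 on both sides of the reaction, next to that atom, and a methylene group separates it from C5. The atom attached to that carbon is the nitro nitrogen in the nitro member and the carbonyl carbon in the acetyl member.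

The structures of reactants and products were optimised once, at B3LYP-D3(BJ)/def2-SVP, and both levels use them; reaction energies are ranked with their signs, the more negative being the lower, and not ranked at 1.0 kcal/mol or less apart; the four reaction energies are electronic energies, computed for the gas phase; right-hand side less left-hand side, taken between the separate, relaxed molecules of the two sides: that is either member's reaction energy. The nitro member's reaction energy at M06-2X/def2-TZVP amounts to -36.8 kcal/mol, the acetyl member's to -34.8 kcal/mol: a difference of 2.0 kcal/mol, and the nitro member lies lower. For the reaction energy at ωB97M-V/def2-TZVP the calculation returns -34.5 kcal/mol for the nitro member and -32.8 kcal/mol for the acetyl member, so that the nitro member lies 1.7 kcal/mol lower. The acetyl member's reaction energy less the nitro member's equals the energy of an exchange on paper, in which the acetyl member's reaction runs forwards and the nitro member's backwards. Between M06-2X/def2-TZVP and ωB97M-V/def2-TZVP the shifts in reaction energy are +2.3 kcal/mol for the nitro member, +2.0 kcal/mol for the acetyl member; the difference between the two changes by 0.3 kcal/mol, from +2.0 kcal/mol to +1.7 kcal/mol. For 416 counted pairs from 385 reactions of the class, 0.2 kcal/mol is the median size of a difference's change, 2.0 kcal/mol that of a reaction energy's shift; in eight pairs out of ten the change is 0.3 kcal/mol or less; ranking is possible at M06-2X/def2-TZVP for 201 pairs: at ωB97M-V/def2-TZVP the ranking comes out the same in 183, opposite in none, too close to call in 18; this pair is one of the pairs counted for the class. If a further pair from the class is to be judged, the difference at M06-2X/def2-TZVP serves as the estimate at ωB97M-V/def2-TZVP, to within 0.3 kcal/mol eight times out of ten; in 183 of the 201 ranked pairs the lower member stays the same; for a single reaction energy the median shift is 2.0 kcal/mol: at least twice a difference's 0.2 kcal/mol; the accuracy of either level is not what these counts test. Held against that rule, this pair's difference changes by 0.3 kcal/mol, within the rule's 0.3 kcal/mol; the nitro member stays the lower member, at M06-2X/def2-TZVP and at ωB97M-V/def2-TZVP.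

How often such an estimate holds was counted on some computed cases of the class; for further cases it may hold less often.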